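The bonds to be made and broken carry their atom labels in the reaction as drawn: `[H]/N=[CH:9]\[CH3:8].N[NH:2]N>>[CH4:8].[H]/N=[CH:9]\[N:2](N)N`. The bonds that change in this step: a carbon-hydrogen bond forms, a carbon-nitrogen bond forms, a carbon-carbon bond breaks and a hydrogen-nitrogen bond breaks; the members of its class, steps that start from two molecules, drawn from a public data set and recomputed here, share this pattern. The sorting looks at the changing bonds and at which of them share an atom, at nothing beyond in the molecules; the members hold up to 10 non-hydrogen atoms.

The imine `[H]/N=[CH:9]\[CH3:8]` has a carbon, C9, that carries one hydrogen, the methyl carbon C8 and a double bond to a nitrogen with a hydrogen of its own. Its partner is triazane, `N[NH:2]N`, an open chain of three nitrogen atoms in which the central atom N2 carries two amino groups and the hydrogen H2. C8-C9 is the one carbon-carbon bond of the imine, and it breaks. N2-H2, the one bond from N2 to hydrogen, breaks as well. C9-N2 forms between the imine carbon and the central nitrogen of the chain, and C8-H2 forms between the methyl carbon and the hydrogen taken from that nitrogen. The reacting atoms C8, C9, N2 and H2 form a ring of four atoms at the saddle point. New in the products are methane, `C`, whose fourth hydrogen is H2, and `[H]/N=[CH:9]\[N:2](N)N`, in which C9 carries N2 and N2 carries no hydrogen.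

On geometries from B3LYP-D3(BJ)/def2-SVP throughout: electronic energies in the gas phase, with barriers from the separated molecules. This step's barrier is 73.4 kcal/mol at M06-2X/def2-TZVP and 74.0 kcal/mol at ωB97M-V/def2-TZVP: it moves by +0.6 kcal/mol. Eight of ten of the 90 steps of its class computed alike show a move between +0.1 kcal/mol and +1.1 kcal/mol, with a median of +0.6 kcal/mol: this step lies inside that span. For a next step computed alike expect the barrier at ωB97M-V/def2-TZVP within 0.5 kcal/mol of its barrier at M06-2X/def2-TZVP plus the class's median: it held in eight of ten or more of these steps. Two distances for this step: 0.6 kcal/mol between its barriers at M06-2X/def2-TZVP and at ωB97M-V/def2-TZVP as they stand, 0.0 kcal/mol once the median is added (74.0 kcal/mol): the latter is within the allowance. This step is one of the 90 steps counted.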